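`C=[CH:5][C:7](C)(C)[C:3](=O)[NH2:6]`

In the reactant, C7 is a quaternary carbon that bears two methyl groups, the vinyl group through its inner carbon C5 and the primary amide group through its carbonyl carbon C3: `C=[CH:5][C:7](C)(C)[C:3](=O)[NH2:6]>>C[C:7](C)=[C:3]=O.C=[CH:5][NH2:6]`. What changes in this step is this: a carbon-nitrogen bond forms, a carbon-carbon bond breaks, a carbon-nitrogen bond breaks and a carbon-carbon single bond becomes a double bond; the class of this step holds steps that start from one molecule, taken from two public data sets and computed anew, that share one pattern of such changes with it. The sorting looks at the changing bonds and at which of them share an atom, at nothing beyond in the molecule; the members hold up to 10 non-hydrogen atoms. C3 is the carbonyl carbon: it is bonded to oxygen, to N6 and to C7. N6 is the nitrogen of the amide group and carries two hydrogens. C5 carries one hydrogen and is joined by its double bond to a terminal methylene group. The connection between N6 and C5 in the reactant runs through C3 and C7, and C7 carries no hydrogen. In this step C7-C5 breaks and C3-N6 breaks, while the new bond N6-C5 forms and C7-C3 rises to a double bond. At the saddle point the reacting atoms C3, N6, C5 and C7 form a ring of four atoms. The one reactant molecule gives two product molecules. In the ketene `C[C:7](C)=[C:3]=O`, C3 now bears double bonds to C7 and to oxygen. In the vinylamine `C=[CH:5][NH2:6]`, C5 now bears the amino group. In this class one molecule passes through the saddle point; level, geometries and harmonic frequencies: B3LYP-D3(BJ)/def2-SVP, gas phase; both barriers count from the minimum at the reactant end of the path. At absolute zero the vibrations still hold energy, the zero-point energy; its change up to the saddle point corrects the electronic barrier. The electronic barrier of this step, 88.9 kcal/mol, becomes 86.2 kcal/mol with zero-point energy: the correction amounts to -2.7 kcal/mol. 387 steps counted for the class: a median correction of -2.6 kcal/mol, four in five between -3.4 kcal/mol and -1.6 kcal/mol; this step's correction lies inside that range. With 2.6 kcal/mol taken off, the electronic barrier met the barrier with zero-point energy within 1.0 kcal/mol in at least four of five counted steps; the same serves for a further step of the class. The rule's answer for this step is 86.3 kcal/mol, the calculated barrier 86.2 kcal/mol; they part by 0.1 kcal/mol: inside the margin.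

How often such an estimate holds was counted on some computed cases of the class; for further cases it may hold less often.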